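Question: for the cycloaddition `CC(=O)[N-:8][N+:4](C)=[CH2:5].COC(=O)[CH:3]=[CH2:1]>>COC(=O)[C@@H:3]1[N:8](C(C)=O)[N:4](C)[CH2:5][CH2:1]1`, what does "the barrier" mean, and which values can one and the same saddle point carry?

Start from the drawn structures. In `CC(=O)[N-:8][N+:4](C)=[CH2:5]` the terminal methylene carbon C5 is double-bonded to N4, which bears a methyl group and the formal positive charge. N4 is bonded to N8, which carries the formal negative charge and an acetyl group. In `COC(=O)[CH:3]=[CH2:1]` the methylene end C1 is double-bonded to C3, and C3 bears the methyl ester group. The product `COC(=O)[C@@H:3]1[N:8](C(C)=O)[N:4](C)[CH2:5][CH2:1]1` is a five-membered ring. To reach it, C5-C1 forms and N8-C3 forms, while C5-N4 drops to a single bond and C1-C3 drops to a single bond. The saddle point located for this step has the exo shape, with the ester carbonyl group s-cis to the reacting C1-C3 double bond.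

How high does this saddle point lie? What does each kind of energy make of it, and what does each level of theory make of it on the same geometries?

A convention comes before any value: the level is ωB97M-V/def2-TZVP//B3LYP-D3(BJ)/def2-SVP in the gas phase and the energies are given in electronic energy, unless something else is named; a barrier is counted from the separated molecules. Under that convention the step has a barrier in electronic energy above the separated molecules at ωB97M-V/def2-TZVP//B3LYP-D3(BJ)/def2-SVP in the gas phase that comes to 7.1 kcal/mol.

Now the kind of energy. Zero-point energy is the vibrational energy that a molecule keeps even in its lowest vibrational state. With this term included, going from electronic energy to electronic energy with zero-point energy at B3LYP-D3(BJ)/def2-SVP in the gas phase raises the barrier, counted from the separated molecules, by 1.5 kcal/mol. The corresponding value is a barrier in electronic energy with zero-point energy above the separated molecules at ωB97M-V/def2-TZVP//B3LYP-D3(BJ)/def2-SVP in the gas phase that comes to 8.6 kcal/mol. For the thermal step, going from electronic energy to enthalpy at B3LYP-D3(BJ)/def2-SVP in the gas phase moves the barrier, counted from the separated molecules, by 0.9 kcal/mol, which counts as about the same, and the calculation finds a barrier in enthalpy above the separated molecules at ωB97M-V/def2-TZVP//B3LYP-D3(BJ)/def2-SVP in the gas phase that comes to 8.0 kcal/mol. The free energy is next: going from electronic energy to free energy (harmonic, 1 atm) at B3LYP-D3(BJ)/def2-SVP in the gas phase raises the barrier, counted from the separated molecules, by 14.8 kcal/mol. The saddle point then carries a barrier in free energy (harmonic, 1 atm) above the separated molecules at ωB97M-V/def2-TZVP//B3LYP-D3(BJ)/def2-SVP in the gas phase that comes to 21.9 kcal/mol. With the other standard state the same harmonic treatment yields a barrier in free energy (harmonic, 1 M) above the separated molecules at ωB97M-V/def2-TZVP//B3LYP-D3(BJ)/def2-SVP in the gas phase that comes to 20.0 kcal/mol.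

Next, the level of theory, with the geometries kept fixed. Side by side, the barrier in electronic energy above the separated molecules in the gas phase, always with the saddle point and the minima on both sides as optimised at B3LYP-D3(BJ)/def2-SVP, comes to -0.1 kcal/mol at B3LYP-D3(BJ)/def2-SVP, 0.2 kcal/mol at B3LYP-D3(BJ)/6-31G(d), 3.2 kcal/mol at M06-2X/6-31G(d), 3.0 kcal/mol at ωB97X-D/def2-SVP and 7.1 kcal/mol at ωB97M-V/def2-TZVP. Each shift is counted against the level of the geometry. For the other basis set, in electronic energy in the gas phase, the change from B3LYP-D3(BJ)/def2-SVP to B3LYP-D3(BJ)/6-31G(d)//B3LYP-D3(BJ)/def2-SVP moves the barrier, counted from the separated molecules, by 0.3 kcal/mol, which counts as about the same. For the second functional, in electronic energy in the gas phase, the change from B3LYP-D3(BJ)/def2-SVP to M06-2X/6-31G(d)//B3LYP-D3(BJ)/def2-SVP raises the barrier, counted from the separated molecules, by 3.3 kcal/mol. For the third, in electronic energy in the gas phase, the change from B3LYP-D3(BJ)/def2-SVP to ωB97X-D/def2-SVP//B3LYP-D3(BJ)/def2-SVP raises the barrier, counted from the separated molecules, by 3.2 kcal/mol.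

One variation remains, the treatment of the low modes. Here going from electronic energy to free energy (low modes after Grimme, 1 atm) at B3LYP-D3(BJ)/def2-SVP in the gas phase raises the barrier, counted from the separated molecules, by 15.3 kcal/mol. At the one-molar standard state the result is a barrier in free energy (low modes after Grimme, 1 M) above the separated molecules at ωB97M-V/def2-TZVP//B3LYP-D3(BJ)/def2-SVP in the gas phase that comes to 20.5 kcal/mol. At one atmosphere the computed answer is a barrier in free energy (low modes after Grimme, 1 atm) above the separated molecules at ωB97M-V/def2-TZVP//B3LYP-D3(BJ)/def2-SVP in the gas phase that comes to 22.4 kcal/mol.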